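`O=c1o[cH:1][cH:3][c:4](-c2ccccc2)[cH:5]1.CS[C:2]#[CH:7]>>CS[C:2]1=[CH:7][C@@H:5]2C(=O)O[C@H:1]1[CH:3]=[C:4]2c1ccccc1`

`O=c1o[cH:1][cH:3][c:4](C(F)(F)F)[cH:5]1.CS[C:2]#[CH:7]>>CS[C:2]1=[CH:7][C@H:5]2C(=O)O[C@@H:1]1[CH:3]=[C:4]2C(F)(F)F`

The pair shown is made of two reactions of a single class: from left to right as drawn, a Diels-Alder reaction of a 2-pyrone with an alkyne each time.

In the phenyl member and the trifluoromethyl member alike, the left-hand side holds two molecules: a pyrone and the same alkyne, whose C2 carries a methylthio group and whose C7 carries a hydrogen. The right-hand side holds one molecule, a bicyclic lactone. In the pyrone, C1 is the ring carbon bonded to the ring oxygen, and C5 is the ring carbon bonded to the carbonyl carbon. Two bonds form, C5-C7 and C1-C2, and no bond breaks as drawn. The triple bond C7-C2 is a double bond on the right-hand side. C3-C1 drops to a single bond, C5-C4 drops to a single bond, and C4-C3 rises to a double bond. The ring oxygen and the carbonyl carbon now make a two-atom bridge between C1 and C5.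

The one group that is changed sits on C4: a phenyl group in the phenyl member, a trifluoromethyl group in the trifluoromethyl member. On the left-hand side, C4 lies in the pyrone ring between C3 and C5, which puts the group on an atom next to C5, one end of a new bond. On the right-hand side, the group is on C4 as a carbon of the C4-C3 double bond, with C5 as its neighbour and C1 two bonds away through C3.

Two reaction energies within 1.0 kcal/mol of each other are too close to call; otherwise the more negative one is named as the lower; the structures of reactants and products were optimised once, at B3LYP-D3(BJ)/def2-SVP, and both levels use them; either member's reaction energy is a difference between the separate, relaxed molecules of the two sides: right-hand side less left-hand side; what is compared throughout is the electronic reaction energy in the gas phase.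

Taken at B3LYP-D3(BJ)/def2-SVP, the reaction energy is -40.7 kcal/mol in the phenyl member's case and -42.3 kcal/mol in the trifluoromethyl member's; the trifluoromethyl member's reaction energy is the lower of the two, by 1.6 kcal/mol.

At ωB97M-V/def2-TZVP, -41.7 kcal/mol is computed as the reaction energy of the phenyl member, -43.6 kcal/mol as that of the trifluoromethyl member: the trifluoromethyl member is lower in reaction energy by 1.9 kcal/mol.

The trifluoromethyl member's reaction energy less the phenyl member's equals the energy of an exchange on paper, in which the trifluoromethyl member's reaction runs forwards and the phenyl member's backwards.

From B3LYP-D3(BJ)/def2-SVP to ωB97M-V/def2-TZVP, -1.0 kcal/mol is the shift of the phenyl member's reaction energy and -1.3 kcal/mol that of the trifluoromethyl member's: the difference goes from -1.6 kcal/mol to -1.9 kcal/mol, a change of 0.3 kcal/mol.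

From 315 reactions of this class 533 pairs were formed and counted: this change of level shifts a reaction energy by 1.9 kcal/mol and the difference within a pair by 0.4 kcal/mol, median sizes; in eight pairs out of ten the difference changes by at most 0.9 kcal/mol; 414 pairs can be ranked at B3LYP-D3(BJ)/def2-SVP, and at ωB97M-V/def2-TZVP the ranking is unchanged in 391, reversed in none and lost, as too close, in 23; this pair was itself counted.

If the pair is a new one of this class, estimate the difference at ωB97M-V/def2-TZVP by the one at B3LYP-D3(BJ)/def2-SVP; eight times out of ten the two lie within 0.9 kcal/mol; in 391 of the 414 ranked pairs the lower member stays the same; for a single reaction energy the median shift is 1.9 kcal/mol, two times the difference's 0.4 kcal/mol or more; whether either level is right in itself, these counts do not say.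

The rule, applied to this pair, misses by 0.3 kcal/mol, within the 0.9 kcal/mol allowed; the trifluoromethyl member stays the lower member, at B3LYP-D3(BJ)/def2-SVP and at ωB97M-V/def2-TZVP.

How often such an estimate holds was counted on some computed cases of the class; for further cases it may hold less often.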